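Hydrogens alone sit on the boron and the nitrogen of the left-hand molecule in `[BH3-:9][NH3+:7].CC(=O)OC[CH:4]=[O:8]>>[BH2:9][NH2:7].CC(=O)OC[CH2:4][OH:8]`, and in its partner a methylene group joins the aldehyde carbon to the oxygen of an acetate ester. As drawn, from left to right, this step is a transfer of two hydrogens from an amine borane to a carbonyl group.

The amine borane is `[BH3-:9][NH3+:7]`. B9 carries three hydrogens, H9 among them, and a formal negative charge. N7 carries three hydrogens, H7 among them, and a formal positive charge. The two formal charges cancel, so the molecule is neutral overall, and a single bond joins B9 to N7.

The carbonyl partner, `CC(=O)OC[CH:4]=[O:8]`, is an aldehyde. C4 carries one hydrogen, the double bond to O8 and the methylene group that leads to the ester oxygen. The bonds of the acetate ester are drawn alike on both sides of the arrow.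

Two bonds to hydrogen break and two form in the same step. B9-H9 breaks and H9-C4 forms, which takes a hydrogen from boron to the carbonyl carbon. H7-N7 breaks and H7-O8 forms, which takes a hydrogen from nitrogen to the carbonyl oxygen. C4-O8 drops to a single bond.

New on the right is the alcohol `CC(=O)OC[CH2:4][OH:8]`, in which C4 now bears two hydrogens and O8 bears a hydrogen. Beside it stands `[BH2:9][NH2:7]`, in which B9 and N7 each bear two hydrogens and no formal charge, with three neighbours apiece where the left side gives them four.

Geometries from B3LYP-D3(BJ)/def2-SVP; on them electronic energies in the gas phase, barriers from the complex of the two partners. At B3LYP-D3(BJ)/def2-SVP the saddle point lies 5.5 kcal/mol below the separated molecules and above the complex to which they first bind, 15.6 kcal/mol below them: the barriers here count from that complex. Keep basis-set superposition in mind: with a double-zeta basis, partners that sit close use each other's basis functions, so the complex and the saddle point both come out a few kcal/mol too low relative to the separated molecules. 10.1 kcal/mol at B3LYP-D3(BJ)/def2-SVP, 12.1 kcal/mol at B3LYP-D3(BJ)/def2-TZVP: this step's barrier moves by +2.0 kcal/mol between the two. The class's own record, 155 steps computed alike: a median move of +1.4 kcal/mol, eight of ten from +0.7 kcal/mol to +1.9 kcal/mol: this step lies over the upper end of that span. The barrier at B3LYP-D3(BJ)/def2-SVP with the class's median added came within 0.7 kcal/mol of the barrier at B3LYP-D3(BJ)/def2-TZVP in eight of ten or more of these steps: allow for as much on a next step of the class. For this step too the sum came within the allowance: 11.5 kcal/mol, 0.6 kcal/mol from its barrier at B3LYP-D3(BJ)/def2-TZVP; that allowance is the span's longer side: a step can lie beyond the nearer end of the span and within the allowance; with nothing added the two barriers lie 2.0 kcal/mol apart; this step is itself among the 155 steps counted.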